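`C/[N:7]=[N+:9](\C)[N-:1]C(=O)C(F)(F)F.C[CH:4]=[CH2:5]>>C[N:7]1[N:9](C)[N:1](C(=O)C(F)(F)F)[C@@H:4](C)[CH2:5]1`

`C/[N:7]=[N+:9](\C)[N-:1]C(=O)C(F)(F)F.N#CC[CH:4]=[CH2:5]>>C[N:7]1[N:9](C)[N:1](C(=O)C(F)(F)F)[C@@H:4](CC#N)[CH2:5]1`

Read from left to right, both reactions drawn here are of one class: each is a 1,3-dipolar cycloaddition of an azimine to an alkene.

Both reactions share one azimine, a chain of three nitrogen atoms, N7, N9 and N1. N7 carries a methyl group and is joined by a double bond to N9, which carries a second methyl group and the formal positive charge. N1 carries the formal negative charge and a trifluoroacetyl group. The other molecule in each reaction is a terminal alkene with a double bond between C4 and C5, where C5 is the unsubstituted methylene end. The methyl member uses propene, and the cyanomethyl member uses allyl cyanide.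

In each reaction, two bonds form: N7-C5 and N1-C4. N7-N9 drops to a single bond, and C5-C4 drops to a single bond. The one group changed is the substituent on C4: a methyl group in the methyl member and a cyanomethyl group in the cyanomethyl member. The methylene carbon of the cyanomethyl group is bonded to C4 and bears the cyano group, whose carbon stands two bonds from C4. The changed group therefore sits directly on an atom that gains a bond, N1-C4 being the new bond there. Each product is a neutral saturated ring of five atoms, N7, N9, N1, C4 and C5. It has methyl groups on N7 and N9, the trifluoroacetyl group on N1, and the member's own group on C4, a stereocentre as drawn.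

Either member's barrier starts from the separated molecules; which barrier is the lower is said only for gaps over 1.0 kcal/mol; no structure is optimised anew for either level: the geometries are those of B3LYP-D3(BJ)/def2-SVP; the numbers compared are electronic energies in the gas phase.

The barriers at M06-2X/def2-TZVP are 13.3 kcal/mol for the methyl member and 10.7 kcal/mol for the cyanomethyl member, a gap of 2.6 kcal/mol with the cyanomethyl member as the lower.

The methyl member comes to a barrier of 12.1 kcal/mol at ωB97M-V/def2-TZVP, the cyanomethyl member to one of 9.3 kcal/mol; between the two lies a gap of 2.8 kcal/mol, the cyanomethyl member being the lower.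

The change from M06-2X/def2-TZVP to ωB97M-V/def2-TZVP moves the methyl member's barrier by -1.2 kcal/mol and the cyanomethyl member's by -1.4 kcal/mol; the cyanomethyl member's barrier less the methyl member's makes a gap of -2.6 kcal/mol before the change and of -2.8 kcal/mol after, a move of 0.2 kcal/mol.

For the 210 pairs counted in this class, which 168 reactions make up, by size, the median move is 0.5 kcal/mol for a barrier and 0.2 kcal/mol for a gap, and eight gaps of ten move by 0.5 kcal/mol or less; where the gap is called at M06-2X/def2-TZVP, in 139 pairs, the order holds at ωB97M-V/def2-TZVP in 128, turns in none and is too close to call in 11; the class's count takes in this pair too.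

With a further pair of the class in view, what the gap is at M06-2X/def2-TZVP serves as the estimate at ωB97M-V/def2-TZVP, and eight of ten stay within 0.5 kcal/mol of that; against a gap's 0.2 kcal/mol, a barrier's own median move is 0.5 kcal/mol: twice as much or more; these numbers leave aside how near either level comes to the truth.

This pair's own move of the gap, 0.2 kcal/mol, lies within the 0.5 kcal/mol that covers eight cases of ten; the pair's order holds: the cyanomethyl member has the lower barrier at M06-2X/def2-TZVP and at ωB97M-V/def2-TZVP.

How often such an estimate holds was counted on some computed cases of the class; for further cases it may hold less often.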